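`C1CC1[NH+:9](C1CC1)[BH3-:1].C[CH:6]=[O:4]`

H9-O4 and H1-C6 form, H9-N9 and B1-H1 break, and C6-O4 drops to a single bond. That is the list of changes to keep in mind, and the whole step, labels included, is `C1CC1[NH+:9](C1CC1)[BH3-:1].C[CH:6]=[O:4]>>C1CC1[N:9](C1CC1)[BH2:1].C[CH2:6][OH:4]`. The two atoms that give up a hydrogen are directly bonded to each other, and so are the two that take one.

Dicyclopropylamine borane is `C1CC1[NH+:9](C1CC1)[BH3-:1]`. N9 has four neighbours: B1, H9 and two cyclopropyl groups, each attached through one ring carbon. As drawn, N9 has a formal plus charge and B1 a formal minus charge. B1 carries three hydrogens, H1 among them, and H9 is the one hydrogen on N9. Each cyclopropyl group is a three-membered carbon ring.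

Acetaldehyde is `C[CH:6]=[O:4]`. C6 is the carbonyl carbon. It carries one hydrogen and a methyl group, and O4 has C6 as its one neighbour. There is no ring in this molecule.

Now the products, and where everything ends up. The boron-containing product is `C1CC1[N:9](C1CC1)[BH2:1]`. Both cyclopropyl groups are still on N9, with their rings intact, and B1 is still attached to N9. B1 keeps its other two hydrogens, and the drawing has no formal charges left. N9 now has three neighbours: B1 and one ring carbon from each cyclopropyl group.

The other product is ethanol, `C[CH2:6][OH:4]`. The methyl group is still on C6, along with the hydrogen C6 had from the start. C6 now also carries the former H1, and O4 carries the former H9 as the hydroxyl hydrogen. Neither product has any atom from the other reactant's skeleton: boron and nitrogen stay in one molecule, carbon and oxygen of the carbonyl group in the other.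

43 reactions that we have computed ourselves make up a card of this reaction's class: each, as drawn, a transfer of two hydrogens from an amine borane to a carbonyl group, each with a path that joins its two ends; all of them pair ammonia borane or an amine borane with an aliphatic aldehyde. Energies are electronic energies at ωB97M-V/def2-TZVP//B3LYP-D3(BJ)/def2-SVP in the gas phase; a barrier counts from the separated molecules. Eight of ten barriers of the card lie between 0.8 kcal/mol and 5.4 kcal/mol; the median is 2.9 kcal/mol. With each member left out in turn, the median of the others misses its barrier by 1.8 kcal/mol on the mean and comes within two kcal/mol for 65% of them. This reaction's own estimate, made without it, is 2.9 kcal/mol. Its calculated barrier is 3.4 kcal/mol. Against the card's middle eight tenths this barrier lies inside the span. The estimate came out 0.5 kcal/mol too low, a miss smaller than the card's mean error of 1.8 kcal/mol. At the saddle point, for H9-O4 the card's middle eight tenths run from 1.33 Å to 1.41 Å, the card's estimate is 1.38 Å, the calculated length 1.38 Å; for H1-C6 the card's middle eight tenths run from 1.36 Å to 1.42 Å, the card's estimate is 1.40 Å, the calculated length 1.37 Å; for H9-N9 the card's middle eight tenths run from 1.13 Å to 1.16 Å, the card's estimate is 1.14 Å, the calculated length 1.13 Å; for B1-H1 the card's middle eight tenths run from 1.35 Å to 1.38 Å, the card's estimate is 1.37 Å, the calculated length 1.38 Å. Judged by how far the bond changes have come, the transition state is early.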